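Drawn as `[H]/N=[C:10](/C)[O:11]C.C=[CH:6]N>>C[OH:11].[H]/N=[C:10](/C)[C:6](=C)N`, the first reaction changes four bonds. C10-C6 forms, O11-H6 forms, C6-H6 breaks and C10-O11 breaks. Drawn as `C[C:4](=O)[OH:3].[H]/N=[C:1](\C)[C:8]#C>>C#[C:8][C:4](C)=O.[H]/N=[C:1](\C)[OH:3]`, the second reaction also changes four bonds. C4-C8 forms, O3-C1 forms, C1-C8 breaks and C4-O3 breaks. In each reaction two bonds form and two break, and all four are single bonds in the drawings.

The first reaction starts from two small molecules. One is a methyl imidate. Its carbon C10 carries a double bond to a nitrogen that bears one hydrogen, a methyl group, and the oxygen O11 of a methoxy group. The other molecule is aminoethene. Its carbon C6 bears an amino group and the hydrogen H6, and a double bond joins C6 to a methylene end. Four atoms take part directly: C10 and O11 from the imidate, C6 and H6 from the alkene. Around the ring of four atoms at the saddle point they stand in the order C10, O11, H6, C6, and each neighbouring pair is a bond that changes. O11 keeps its methyl group and takes up H6, and the methoxy group leaves C10 in the form of methanol. C6 takes the place of O11 on C10. The other product keeps the imine nitrogen with its hydrogen and the methyl group on C10. C6 in that product keeps its amino group and its double bond to the methylene end, and H6 is gone from it. Two things stand at the end that were absent at the start: an alcohol, and a carbon chain in which a carbon-nitrogen double bond and a carbon-carbon double bond sit on neighbouring carbons, C10 and C6. Both double bonds are drawn double on both sides of the arrow. The amino group now stands on the carbon next to the imine carbon.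

The second reaction starts from acetic acid and an imine that bears an alkyne. In the acid, C4 carries a methyl group, a carbonyl oxygen and the hydroxyl oxygen O3, and O3 bears the acid's hydrogen. In the imine, C1 carries a double bond to a nitrogen with one hydrogen, a methyl group and the carbon C8. C8 is the inner carbon of an ethynyl group, and a triple bond joins it to a terminal carbon with one hydrogen. The four atoms that take part directly are C4 and O3 from the acid, C1 and C8 from the imine. Around the ring of four atoms at the saddle point they stand in the order C4, O3, C1, C8, and here too each neighbouring pair is a bond that changes. The ethynyl group moves from C1 to C4, and the hydroxyl group moves from C4 to C1, with its hydrogen still on O3. C4 ends in a ketone, with its methyl group, its carbonyl oxygen and the ethynyl group around it. C1 ends in an imidic acid, with its imine nitrogen, its methyl group and the hydroxyl group around it. At the end of this reaction the acid is gone, a carbonyl carbon stands directly on an alkyne, and a hydroxyl group stands directly on an imine carbon. The triple bond and both double bonds are drawn unchanged on both sides of the arrow.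

The two drawings are alike in outline. Each one is a swap: two single bonds are cut and two new single bonds are made across a ring of four atoms. In each, two molecules go in and two come out. In each, a carbon-oxygen bond breaks at a carbon that also carries a double bond, to nitrogen in the first reaction and to oxygen in the second. That carbon keeps a methyl group in both. In each, a new carbon-carbon bond appears. The drawings part at the two other bonds. In the first reaction the remaining bond that is cut runs from carbon to hydrogen, and the remaining bond that is made runs from oxygen to hydrogen. In the second reaction the same two positions are held by a carbon-carbon bond that is cut and a carbon-oxygen bond that is made. A hydrogen is thus a member of the ring of reacting atoms in the first reaction, and all four ring members in the second are carbon or oxygen. The carbon that enters the new carbon-carbon bond comes from an alkene in the first reaction and from an alkyne in the second. The first reaction holds two nitrogen atoms and one oxygen atom, the second one nitrogen atom and two oxygen atoms. Eight heavy atoms stand in the first drawing and nine in the second. Counting the hydrogens off the drawings gives seven on the imidate and five on aminoethene, then four on acetic acid and five on the imine with its alkyne. The same number of hydrogens stands on both sides of each arrow.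

Read side by side, one or more of the bonds that form or break in the first reaction end at a hydrogen atom, in the second reaction none does; both start from two molecules and end as two; the two are paired because their electronic barriers lie within 5.0 kcal/mol, their heavy atoms within three, they share no molecule and are not of one class.

All barriers here stand at ωB97M-V/def2-TZVP on geometries from B3LYP-D3(BJ)/def2-SVP in the gas phase; each barrier is counted from the separated molecules. A frequency calculation at B3LYP-D3(BJ)/def2-SVP gives the zero-point and thermal terms; the temperature is 298.15 K. The barrier of the first reaction, kind by kind, in kcal/mol: 82.1 (electronic energy), 77.8 (with zero-point energy), 77.9 (enthalpy), 89.1 (free energy, harmonic, 1 atm), 87.5 (free energy, low modes after Grimme, 1 M). For the second reaction, in kcal/mol: 84.4 in electronic energy, 83.3 with zero-point energy, 82.7 as an enthalpy, 96.6 as a free energy (harmonic, 1 atm), 94.8 as a free energy (low modes after Grimme, 1 M). From 1 atm to 1 M both free-energy barriers fall by 1.9 kcal/mol at 298.15 K (RT ln 24.46): in each reaction two molecules become one saddle point. The low modes' treatment after Grimme moves the first reaction's barrier by about +0.4 and the second's by about +0.1 kcal/mol in the last step, apart from the standard state.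

In electronic energy the second reaction's barrier is the higher by 2.3 kcal/mol, in free energy (low modes after Grimme, 1 M) by 7.3 kcal/mol: the gap has grown by 5.0 kcal/mol. Zero-point energy changes the first reaction's barrier less the second's by -3.2, the step to enthalpy by +0.7, the step to free energy by -2.7 and the last step by +0.2 kcal/mol: -5.0 kcal/mol in all, from -2.3 kcal/mol in electronic energy to -7.3 kcal/mol in free energy (low modes after Grimme, 1 M); a plus raises the first reaction's barrier against the second's. No other step moves the gap as far as zero-point energy does; in 81 of every 100 pairs of this kind (a hydrogen at the changing bonds in one reaction alone; both from two molecules to two) drawn as this one is, computed alike, in which one step leads at all, the same step leads; what zero-point energy gives, the step to enthalpy takes back in part. Zero-point energy shifts the first reaction's barrier by -4.3 and the second reaction's by -1.1 kcal/mol; 3.2 kcal/mol lies between the two steps, and the lower one is the first reaction's.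

C6-H6 joins H6 to the alkene carbon of aminoethene that bears the amino group, and it is one side of the ring of four atoms. Counted on the drawn molecules, above 2,500 cm-1 the first reaction has twelve modes in the two separate molecules and eleven at the saddle point, the second nine and nine; in both the first count equals the number of bonds to hydrogen atoms; C6-H6, the one bond to hydrogen that breaks in the first reaction, stands beside one such mode that is missing at its saddle point; the second reaction has no bond to hydrogen that breaks and keeps every such mode. For the reaction that carries a hydrogen across and the one that swaps ethynyl and hydroxyl, the modes above 2,500 cm-1 move the first reaction's barrier by -5.0 and the second's by -0.4 kcal/mol: the first reaction's part is the lower by 4.6 kcal/mol; all other modes together move the first's by +0.7 and the second's by -0.7 kcal/mol. With the pair of four-atom swaps in view, the zero-point step is the lower where a hydrogen is among the atoms whose bonds form or break, as in 88 of 100 pairs of this kind; here every pair of the kind is counted, whichever step leads, and only the two zero-point steps are compared. Stretches of bonds to hydrogen make up the modes above 2,500 cm-1; the first reaction's saddle point has one such stretch fewer than the two separate molecules, that of the bond to hydrogen that breaks, and that stretch's zero-point energy comes off the barrier; all other modes together take back 1.4 kcal/mol of the 4.6 kcal/mol that the modes above 2,500 cm-1 put between the two zero-point steps.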